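The forecaster had the two drawn structures, the list of bonds that change, the method and the medium, and nothing that came out of the calculation. The reactant is `NC(=O)/C(O)=C/O`, written with labels as `O/[CH:3]=[C:4](\O)[C:5](=[O:7])[NH2:2]`, and the product is `[NH2:2][CH:3](O)[C:4](O)=[C:5]=[O:7]`. Anyone can read the change off these drawings. The amino nitrogen N2 sits on the carbonyl carbon C5 at the start and on C3 at the end. So N2-C3 forms and C5-N2 breaks. C3 ends as a saturated carbon carrying a hydroxyl group and the amino group, and C5 ends as the middle carbon of a ketene. On the way N2, C3, C4 and C5 make a ring of four atoms.

From that picture the forecaster reasoned that nitrogen bridging two carbons across a four-membered ring would have poor orbital overlap, and that the barrier should therefore be very high. The forecaster thought that the two hydroxyl groups would feed electron density into the alkene, and that this would work against nitrogen reaching C3. It reasoned that the product would give up the conjugation of the amide and would have to pay for a ketene. The forecaster concluded that the step should cost a good deal of energy and that the transition state should therefore look like the product. It expected the new bond to nitrogen to be rather far made at that point, and it expected the old one to be considerably stretched. Both lengths were expected to lie between a normal single bond from carbon to nitrogen and a nonbonded distance.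

Now to the geometry at the saddle point. According to the calculation, the path runs in one stage, and the saddle point carries a single imaginary frequency of 424i cm-1. The calculation gives N2-C3 at 1.90 Å and C5-N2 at 1.54 Å at the transition state. For reference, the ends of the path have C5-N2 measuring 1.36 Å at the reactant end of the path and N2-C3 measuring 1.43 Å at the product end of the path.

How far has each bond changed? A word on the bookkeeping: charges are IAO charges and bond orders are Wiberg bond orders in the IAO basis, at B3LYP-D3(BJ)/def2-SVP. The calculation finds a bond order of 0.52 for N2-C3 at the transition state and a bond order of 0.81 for C5-N2. Counted as progress, N2-C3 has made 48% of its change in bond order, and C5-N2 has made 34% of its change in bond order. In the calculation, the two forming and breaking bonds have made 41% of their change in bond order on average. The motion along the imaginary mode is shared out this way: of the stretching of the two forming and breaking bonds in the imaginary mode, N2-C3 makes up 90%.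

What does the climb cost? On the convention, what follows is electronic energy at M06-2X/def2-TZVP on geometries from B3LYP-D3(BJ)/def2-SVP in the gas phase wherever nothing else is named, with each barrier counted from the minimum at the reactant end of the path. The calculation gives a barrier of 61.3 kcal/mol in electronic energy above the minimum at the reactant end of the path at M06-2X/def2-TZVP//B3LYP-D3(BJ)/def2-SVP in the gas phase. For the whole step it gives a reaction energy of 36.3 kcal/mol in electronic energy between the minima at the two ends of the path at M06-2X/def2-TZVP//B3LYP-D3(BJ)/def2-SVP in the gas phase.

That leaves the four guesses, one at a time. On the height of the climb, the blind forecast of 58.0 kcal/mol for the barrier in electronic energy above the minimum at the reactant end of the path at M06-2X/def2-TZVP//B3LYP-D3(BJ)/def2-SVP in the gas phase came out 3.3 kcal/mol too low. On where the saddle point lies along the path, the blind forecast that the transition state would be late does not hold: the transition state is central. On the bond being made, the blind forecast of 1.85 Å for N2-C3 at the transition state came out 0.05 Å too short, which counts as a hit. On the bond being given up, the forecast of 2.05 Å for C5-N2 came out 0.51 Å too long.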